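Student: How high is the barrier when carbon monoxide inserts into the carbon-oxygen bond of this imidate, and what does the saddle point look like?

Tutor: On seeing the structures, the forecaster pictured the carbon of carbon monoxide as a reluctant carbene. Let me put those structures in front of you so that you can read along. The reactants are `[C-:9]#[O+:6]` and `[H]/N=[C:7](/C)[O:1]C`, and the product is `[H]/N=[C:7](/C)[C:9](=[O:6])[O:1]C`. In the reactant C7 carries the methoxy oxygen O1 directly. In the product C9 stands between them, so C9-C7 forms, C9-O1 forms and C7-O1 breaks. The reacting atoms C9, C7 and O1 make a ring of three atoms at the transition state.

Now the reasoning that came from that first thought. The forecaster reasoned that C9 has a lone pair to offer an electrophilic centre and an empty orbital to accept a lone pair. It thought that C7 would be the electrophilic site, helped by the imine nitrogen next to it. The contact of C9 with C7 was therefore expected to be the shorter of the two new ones at the saddle point, and the contact with O1 was expected to be somewhat longer. On the height, the forecaster argued that a strong bond at a conjugated carbon would have to be given up. It thought that turning the triple bond of carbon monoxide into a carbonyl group would pay back little, so it expected the climb to be high. On the position, the forecaster judged the step to be roughly thermoneutral by counting bonds gained against bonds lost. With two bonds forming while one breaks, the transition state should then be central.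

The saddle point and the energies are the RGD1 data set's: electronic energies at B3LYP-D3/TZVP in the gas phase, each side as the set optimised it, each molecule on its own. The set assigned the saddle point to this reaction with a trained classifier and reports no path followed from it at a DFT level. Bond orders (Wiberg, IAO basis) and IAO charges are ours, at B3LYP-D3(BJ)/def2-SVP on the set's geometries.

Begin with the geometry of the three-membered ring. The optimised saddle point has C9-C7 measuring 1.64 Å at the transition state. On that carbon-carbon distance, the forecast of 1.95 Å for C9-C7 came out 0.31 Å too long. The second new contact appears with C9-O1 measuring 1.93 Å. The forecast of 2.05 Å for C9-O1 came out 0.12 Å too long, which counts as a hit. The third edge of the ring is the one that breaks, and here C7-O1 at the transition state, 1.76 Å, is shorter than C9-O1, 1.93 Å.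

Lengths alone do not tell you how much bonding there is, so look at the bond orders next. For the two new bonds, the bond order of C9-O1 at the transition state, 0.40, is smaller than that of C9-C7, 0.71. The bond that breaks keeps a bond order of 0.45 for C7-O1 at the transition state, and the carbonyl in the making shows a bond order of 2.21 for C9-O6.

You can also ask what share of its change each bond has made. Bond by bond, C9-C7 has made 78% of its change in bond order, and C9-O1 has made 36% of its change in bond order. For the breaking bond, C7-O1 has made 58% of its change in bond order. Across the ring, on average the three forming and breaking bonds stand at 57% of their change in bond order. The same analysis gives a synchronicity of 0.82 at the transition state. That brings us to where the saddle point sits between the two sides: the blind forecast that the transition state would be central holds: the transition state is central.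

The energies come last. The two sides of the reaction are separated by a -13.9 kcal/mol reaction energy. At this level, the step runs further downhill than the forecaster's guess of roughly thermoneutral. For the way back, the calculation finds a reverse barrier above the product that comes to 70.7 kcal/mol. In the forward direction, the one you asked about, there is a 56.8 kcal/mol barrier above the separate reactants. As for its height, the blind forecast of 48.0 kcal/mol for the barrier came out 8.8 kcal/mol too low.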